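Exam question: for the step `Cc1cc(C2OCCO2)c[n:1][c:2]1[N:4]=[N+:7]=[N-:6]>>Cc1cc(C2OCCO2)c[n:1]2[c:2]1[n:4][n:7][n:6]2`, how high is the barrier at each of five levels of theory, and how far do the values lie apart?

Answer: one bond has to be made, N1-N6, and none has to be broken. N6 is the terminal nitrogen of the chain N4, N7, N6 on C2, and N1 is the ring nitrogen bonded to C2. Once N6 is bonded to N1, a ring of five atoms is closed: N1, C2, N4, N7, N6. The formal charges on N7 and N6 are gone in the product, and C2-N4 gains double-bond character. The methyl group and the cyclic acetal carry no labels and stand on the six-membered ring in both structures. As drawn, from left to right, this step is an azide-tetrazole ring closure.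

The saddle point and the minima on both sides were optimised at B3LYP-D3(BJ)/def2-SVP, and every other level in this answer is a single point on those geometries. Three things are open. What height does each level give for the barrier? What energy does each give between the two ends of the step? How far does each barrier stand from the value at the geometry's own level?

What follows is electronic energy at B3LYP-D3(BJ)/def2-SVP in the gas phase, with each barrier counted from the reactant at its lowest located minimum, wherever nothing else is named. The barrier comes first. On the geometries optimised at B3LYP-D3(BJ)/def2-SVP, the saddle point's and those of the minima on both sides, the barrier in electronic energy above the reactant at its lowest located minimum in the gas phase comes to 19.4 kcal/mol at B3LYP-D3(BJ)/def2-SVP, 17.3 kcal/mol at B3LYP/6-31G(d), 19.3 kcal/mol at B3LYP-D3(BJ)/def2-TZVP, 21.6 kcal/mol at M06-2X/6-311+G(d,p) and 19.7 kcal/mol at PBE0-D3(BJ)/def2-SVP.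

Now the two ends of the step. The calculation sets the product against the reactant with a reaction energy that comes to -0.6 kcal/mol in electronic energy between the reactant and the product, each at its lowest located minimum at B3LYP-D3(BJ)/def2-SVP in the gas phase. The single points come in the same order, beginning with a reaction energy that comes to -3.5 kcal/mol in electronic energy between the reactant and the product, each at its lowest located minimum at B3LYP/6-31G(d)//B3LYP-D3(BJ)/def2-SVP in the gas phase. Beside it stands a reaction energy that comes to -0.8 kcal/mol in electronic energy between the reactant and the product, each at its lowest located minimum at B3LYP-D3(BJ)/def2-TZVP//B3LYP-D3(BJ)/def2-SVP in the gas phase. Then comes a reaction energy that comes to -4.4 kcal/mol in electronic energy between the reactant and the product, each at its lowest located minimum at M06-2X/6-311+G(d,p)//B3LYP-D3(BJ)/def2-SVP in the gas phase, and the series closes with a reaction energy that comes to -4.9 kcal/mol in electronic energy between the reactant and the product, each at its lowest located minimum at PBE0-D3(BJ)/def2-SVP//B3LYP-D3(BJ)/def2-SVP in the gas phase.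

What remains is the distance of each barrier from the value at the geometry's own level, taken in the same order of levels. In electronic energy in the gas phase, the change from B3LYP-D3(BJ)/def2-SVP to B3LYP/6-31G(d)//B3LYP-D3(BJ)/def2-SVP lowers the barrier, counted from the reactant at its lowest located minimum, by 2.1 kcal/mol. Next, in electronic energy in the gas phase, the change from B3LYP-D3(BJ)/def2-SVP to B3LYP-D3(BJ)/def2-TZVP//B3LYP-D3(BJ)/def2-SVP moves the barrier, counted from the reactant at its lowest located minimum, by 0.1 kcal/mol: the two values count as about the same. Then, in electronic energy in the gas phase, the change from B3LYP-D3(BJ)/def2-SVP to M06-2X/6-311+G(d,p)//B3LYP-D3(BJ)/def2-SVP raises the barrier, counted from the reactant at its lowest located minimum, by 2.2 kcal/mol. Last, in electronic energy in the gas phase, the change from B3LYP-D3(BJ)/def2-SVP to PBE0-D3(BJ)/def2-SVP//B3LYP-D3(BJ)/def2-SVP moves the barrier, counted from the reactant at its lowest located minimum, by 0.3 kcal/mol: the two values count as about the same.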